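What do the two molecules of this step become, atom by atom?

Start with the groups at the reacting atoms in `C[C:1](C#N)=[N+:8]=[N-:3].CS(=O)(=O)[C:6]#[N:7]>>CS(=O)(=O)[C:6]1=[N:7][N:3]=[N:8][C@:1]1(C)C#N`: C1 carries a methyl group and a cyano group, and C6 carries a methylsulfonyl group, attached through its sulfur. The step drawn here, read from left to right, is a 1,3-dipolar cycloaddition of a diazo compound to a nitrile.

On the left, `C[C:1](C#N)=[N+:8]=[N-:3]` is the diazo compound: C1 is double-bonded to N8, which bears a formal positive charge, and N8 is double-bonded to the terminal N3, which bears a formal negative charge. Its partner `CS(=O)(=O)[C:6]#[N:7]` is the nitrile, with C6 triple-bonded to the terminal N7. On the right stands a single molecule, `C[C@:1]1(C#N)[N:8]=[N:3][N:7]=[C:6]1S(C)(=O)=O`, built on a ring of five atoms: the two carbons C1 and C6 and the three nitrogens N3, N7 and N8. Two bonds are new: C1-C6 forms between the two carbon ends, and N3-N7 forms between the two nitrogen ends. No bond breaks. C1-N8 drops to a single bond, and C6-N7 drops to a double bond. C1 ends up with four different partners, the methyl group, the cyano group, N8 and C6, and is drawn with a defined configuration. The product is drawn with no formal charges.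

Electronic energies in the gas phase are used throughout; only the level of the energy changes: the geometries are those of B3LYP-D3(BJ)/def2-SVP; each reaction energy is taken between the separate, relaxed molecules of the two sides. This step's reaction energy is -5.5 kcal/mol at B3LYP/def2-SVP and -14.0 kcal/mol at B3LYP-D3(BJ)/def2-SVP: a shift of -8.5 kcal/mol. Within the class, over 63 counted steps, the same change of level shifts the reaction energy by -6.5 kcal/mol in the median, by -8.5 kcal/mol to -5.0 kcal/mol in eight of ten; this step, one of those counted, lies at the lower end of that span. For a further step in this class, the reaction energy at B3LYP-D3(BJ)/def2-SVP is estimated as the one at B3LYP/def2-SVP less 6.5 kcal/mol, allowing 2.0 kcal/mol, as far as that span reaches from the median; the margin is on the shift between the two levels alone, not on how accurate either level is. Worked on this step, -5.5 kcal/mol less 6.5 kcal/mol makes -12.0 kcal/mol; at B3LYP-D3(BJ)/def2-SVP the calculation gives -14.0 kcal/mol, a gap of 2.0 kcal/mol, inside the margin.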